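Start with what hangs on the reacting atoms in the drawing: `COC[C:2](/[CH:9]=[CH:3]\[CH:4]=[CH:7]\C)=[C:1]=O>>COC[C:2]1=[CH:9][CH:3]=[CH:4][C@H:7](C)[C:1]1=O`. The step drawn here, read from left to right, is a six-electron ring closure of a dienylketene to a cyclohexa-2,4-dienone.

In the reactant, C1 is the central carbon of the ketene. It carries the oxygen through one double bond and C2 through another, and it bears no hydrogen and no further group. C2 is the other ketene carbon. It has no hydrogen and carries two groups: a methoxymethyl group and a carbon chain attached through C9. In the methoxymethyl group, a methylene stands between C2 and the ether oxygen, and a methyl group sits on the far side of that oxygen.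

The chain runs through C9, C3, C4 and C7, with a double bond between C9 and C3, a single bond C3-C4, and a double bond between C4 and C7. C9, C3 and C4 each carry one hydrogen and nothing else. C7, the end of the chain, bears one hydrogen and one methyl group. The two carbons that join are therefore C1, next to the methoxymethyl-bearing C2, and C7, with its methyl group.

C1-C7 forms, and this new bond closes the ring. In the same step, C2-C9 rises to a double bond and C3-C4 rises to a double bond. C1-C2 drops to a single bond, C9-C3 drops to a single bond and C4-C7 drops to a single bond. Reactant and product contain the same atoms.

The product, `COC[C:2]1=[CH:9][CH:3]=[CH:4][C@H:7](C)[C:1]1=O`, holds a six-membered carbon ring. C1 is now a ketone carbon bonded to the oxygen, C2 and C7. C2 keeps the methoxymethyl group and has its double bond to C9. C7 is now a saturated ring carbon and a stereocentre, carrying the methyl group and one hydrogen.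

Both barriers count from the reactant at its lowest located minimum, at B3LYP-D3(BJ)/def2-SVP, with geometries and harmonic frequencies of that level, as an ideal gas at 298.15 K and 1 atm; in this class one molecule passes through the saddle point. The Gibbs free energy of activation is the electronic barrier plus the changes in zero-point energy and thermal enthalpy, plus the entropy term, which is minus the temperature times the change in entropy. In electronic energy 8.0 kcal/mol, in free energy 9.8 kcal/mol: this reaction's correction comes to +1.8 kcal/mol. By itself the entropy term is +2.8 kcal/mol: on one molecule's way to the saddle point, translation and nearly all rotation stay as they were. 66 reactions of the class are counted: their median correction is +1.3 kcal/mol, and four of five run from +0.7 kcal/mol to +2.1 kcal/mol; here it lies inside that range. For a further reaction of the class: its electronic barrier plus 1.3 kcal/mol, margin 0.8 kcal/mol: enough in at least four of five counted reactions. This reaction's own sum, 9.3 kcal/mol, misses the computed 9.8 kcal/mol by 0.5 kcal/mol: inside the margin.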